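`O=[C:3]1[CH2:9][CH2:5][C@@H:4]1F>>O=[C:3]=[CH2:9].F[CH:4]=[CH2:5]`

`C[Si](C)(C)C[C@H:4]1[CH2:5][CH2:9][C:3]1=O>>C[Si](C)(C)C[CH:4]=[CH2:5].O=[C:3]=[CH2:9]`

The two reactions shown share their class: either one, taken from left to right as drawn, is a [2+2] cycloreversion of a cyclobutanone to a ketene and an alkene.

The fluoro member and the (trimethylsilyl)methyl member share the same four-membered ring on the left-hand side: C3, which carries the carbonyl oxygen, then C9, C5 and C4, with C4 closing back onto C3. Each left-hand side is that one molecule, and each right-hand side is two molecules. One of the two is ketene in both members, holding C3, C9 and the oxygen. The other is an alkene built from C4 and C5, and it differs between the members. Two ring bonds are gone on the right-hand side: C9-C5 breaks and C4-C3 breaks. The right-hand side has two double bonds that the left-hand side lacks: C9-C3 rises to a double bond in the ketene, and C5-C4 rises to a double bond in the alkene. The one group changed is the group on C4. In the fluoro member it is a fluorine atom; in the (trimethylsilyl)methyl member it is a methylene carbon carrying a silicon with three methyl groups. On both sides that group sits directly on C4, an atom whose bonds change: on the left on the ring carbon bonded to C3, on the right on one carbon of the alkene double bond, with C5 as its methylene end.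

One definition serves both members: right-hand side less left-hand side, taken between the separate, relaxed molecules of the two sides; the same structures, optimised at B3LYP-D3(BJ)/def2-SVP, are used for both kinds of energy, and the harmonic frequencies come from that level; the level B3LYP-D3(BJ)/def2-SVP and the gas phase are common to the four reaction energies; a difference of 1.0 kcal/mol or less is too close to call; above that, the lower reaction energy is the more negative or less positive one; each free energy is that of ideal gases at 1 atm and 298.15 K; two product molecules have more free motion than the one reactant had, and only the free energy counts that gain of entropy.

In electronic energy, 23.5 kcal/mol is computed as the reaction energy of the fluoro member, 27.7 kcal/mol as that of the (trimethylsilyl)methyl member, so that the fluoro member lies 4.2 kcal/mol lower.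

In free energy the fluoro member shows a reaction energy of 7.0 kcal/mol, the (trimethylsilyl)methyl member one of 10.1 kcal/mol: a difference of 3.1 kcal/mol, and the fluoro member lies lower.

The difference, the (trimethylsilyl)methyl member's reaction energy less the fluoro member's, is itself a reaction energy: that of a formal exchange, the (trimethylsilyl)methyl member's reaction run forwards and the fluoro member's run backwards.

From electronic energy to free energy, -16.5 kcal/mol is the shift of the fluoro member's reaction energy and -17.6 kcal/mol that of the (trimethylsilyl)methyl member's; the difference between the two changes by 1.1 kcal/mol, from +4.2 kcal/mol to +3.1 kcal/mol.

For 49 counted pairs from 48 reactions of the class, a reaction energy shifts by 16.2 kcal/mol in the median, a difference by 0.4 kcal/mol (sizes only); eight in ten differences change by 0.7 kcal/mol at most; a lower member is named in electronic energy in 38 pairs; in free energy that member stays lower in 38, gives way in none, and the call is too close in none; this pair is one of the pairs counted for the class.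

Looking ahead to the next pair of this class, estimate the difference in free energy by the one in electronic energy; eight times out of ten the two lie within 0.7 kcal/mol; the ranking is kept in 38 of 38 ranked pairs; one reaction energy alone shifts by 16.2 kcal/mol in the median, at least double the 0.4 kcal/mol of a difference; the accuracy of the harmonic treatment is not what these counts test.

Carried over unchanged, this pair's difference would be off by 1.1 kcal/mol, outside the 0.7 kcal/mol allowed; in electronic energy as in free energy, the lower reaction energy belongs to the fluoro member.

How often such an estimate holds was counted on some computed cases of the class; for further cases it may hold less often.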